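`FC[C:2]#[CH:1].Cl[B:4](Cl)[Cl:8]`

In the alkyne, the inner carbon C2 carries the fluoromethyl group and the terminal carbon C1 carries a hydrogen, while the other molecule has three chlorines on boron B4, one of them labelled Cl8. The step as drawn is `FC[C:2]#[CH:1].Cl[B:4](Cl)[Cl:8]>>FC/[C:2](=[CH:1]/[B:4](Cl)Cl)[Cl:8]`. The step drawn here, read from left to right, is a haloboration of an alkyne, boron and the halogen adding to one side over four centres. The right side holds one molecule, an alkene with chlorine on one carbon of the double bond and boron on the other. Two bonds are new on this side: C1-B4 joins the terminal carbon to boron, and C2-Cl8 joins the inner carbon to the chlorine that was on boron. One bond is gone, B4-Cl8. C1-C2, drawn as a triple bond in the alkyne, is drawn as a double bond in the product. In the drawn alkene, B4 on C1 and Cl8 on C2 lie on the same side of that double bond, with the fluoromethyl group across from B4. Everything here is at B3LYP-D3(BJ)/def2-SVP in the gas phase, the geometries and harmonic frequencies too; the class is one in which two molecules become one; the two reaction energies told here are taken between the separate, relaxed molecules of the two sides, as the product side's energy less the reactant side's; each species counts as an ideal gas at 1 atm, 298.15 K. The electronic reaction energy of this step, -26.2 kcal/mol, becomes -12.5 kcal/mol in free energy: the correction amounts to +13.7 kcal/mol. By itself the entropy term is +11.2 kcal/mol: of two molecules' translation and rotation only one molecule's is left in the product; zero-point energy and thermal enthalpy make up the other +2.5 kcal/mol of the correction. Across all classes, over 22,021 computed steps in which two molecules become one (none larger than 28 non-hydrogen atoms), +18.1 kcal/mol is the median correction, and from +16.1 kcal/mol to +19.7 kcal/mol lie four in five; for a step whose class is not counted, that gives: electronic reaction energy plus 18.1 kcal/mol, margin 2.0 kcal/mol. That count is mostly of cycloadditions, though, and a whole class of any kind can lie outside its margin, often at about 15 kcal/mol. In this one class 62 steps are counted: median correction +13.7 kcal/mol, four fifths of them between +12.6 kcal/mol and +14.6 kcal/mol; this step lies inside that range. The reaction energy in free energy of a further step of this class is estimated by its electronic reaction energy plus 13.7 kcal/mol, the margin being 1.1 kcal/mol (how far that range reaches from its median); a margin here is on the correction alone, not on the reaction energy's own accuracy. For this step the coarser estimate is -8.1 kcal/mol, the computed value -12.5 kcal/mol: 4.4 kcal/mol away, outside the coarser rule's margin of 2.0 kcal/mol. The class's rule on this step: -26.2 kcal/mol plus 13.7 kcal/mol gives -12.5 kcal/mol, which is the computed value to the tenth; here the class's rule comes nearer.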